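Problem: for `[NH2:3][CH2:1][OH:9].[H]/[N:8]=[N:5]/N=C>>[NH:3]=[CH2:1].C=N[N:5]([NH2:8])[OH:9]`, how high is the barrier, and how long are the four forming and breaking bonds H3-N8, O9-N5, N3-H3 and C1-O9 at the transition state? Give the answer in the following convention. The energies are electronic energies at B3LYP-D3/TZVP in the gas phase, each side as the set optimised it, each molecule on its own: the energies and the saddle point come from the RGD1 data set, which assigned the saddle point to this reaction with a trained classifier and reports no path followed from it at a DFT level. Ours are the bond orders (Wiberg, IAO basis) and the IAO charges, at B3LYP-D3(BJ)/def2-SVP on the set's geometries.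

Solution. Read the structures before anything else. The reactant `[NH2:3][CH2:1][OH:9]` has an amino group and a hydroxyl group on the same carbon, C1. The other reactant, `[H]/[N:8]=[N:5]/N=C`, holds the N5-N8 double bond, with N8 bearing a hydrogen and N5 tied to the rest of the chain. On the product side sit `[CH2:1]=[NH:3]` and `C=N[N:5]([NH2:8])[OH:9]`. Comparing the two sides: N3-H3 breaks and C1-O9 breaks, while H3-N8 forms and O9-N5 forms. C1-N3 rises to a double bond, and N5-N8 drops to a single bond. So one reactant hands over a hydrogen and a hydroxyl group, one to each nitrogen of the double bond.

What kind of transition state is this? The reacting atoms C1, N3, H3, N8, N5 and O9 form a ring of six atoms at the saddle point. How far apart are the atoms in that ring? The optimised saddle point has lengths of 1.14 Å for H3-N8 and 2.39 Å for O9-N5 and 1.49 Å for N3-H3 and 2.17 Å for C1-O9 at the transition state.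

Do the two new bonds stand equally far in their change? In the bond orders, the bond order of O9-N5 at the transition state, 0.20, is smaller than that of H3-N8, 0.61. As shares, H3-N8 stands at 67% of its change in bond order at the transition state, and O9-N5 stands at 24% of its change in bond order. And the two breaking bonds? For these, the bond order of N3-H3 at the transition state, 0.29, and that of C1-O9, 0.27, are about the same. Where does the hydroxyl oxygen stand between its old and new partner? Here at the transition state, C1-O9 is further along than O9-N5. Overall, the transition state is central.

How high is the climb? The calculation gives a 48.1 kcal/mol barrier above the separate reactants. What does the step cost or return between the two sides? The computed value is a 34.4 kcal/mol reaction energy. For the back reaction there is a reverse barrier of 13.7 kcal/mol above the separate products.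

Answer: a barrier of 48.1 kcal/mol above the separate reactants at B3LYP-D3/TZVP; H3-N8 at 1.14 Å and O9-N5 at 2.39 Å and N3-H3 at 1.49 Å and C1-O9 at 2.17 Å at the transition state.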